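In `C[C:6]#[N+:3][O-:7].COC(=O)[C:4](SC)=[CH2:9]>>COC(=O)[C@:4]1(SC)[O:7][N:3]=[C:6](C)[CH2:9]1`, the bonds that have to be made are C6-C9 and O7-C4. Start with the two partners. The nitrile oxide `C[C:6]#[N+:3][O-:7]` is a three-atom chain of C6, N3 and O7, with a methyl group on C6. C6 is triply bonded to N3, N3 carries a formal plus charge and O7 a formal minus charge. The alkene `[CH2:9]=[C:4](SC)C(=O)OC` has a methylene end, C9, double bonded to C4, and C4 carries both the ester group and the methylthio group.

Now read across the arrow. C6, the carbon with the methyl group, joins the methylene end C9, and O7 joins the substituted carbon C4. C9-C4 drops to a single bond. C6-N3 is drawn triple on the left and double on the right. N3-O7 is drawn single on both sides, and that link stays in the product. Nothing leaves: every atom of both partners ends up in `COC(=O)[C@@]1(SC)CC(C)=NO1`, with no by-product to deal with. The ester group, the methylthio group and the methyl group take no part in the bond changes and simply ride along.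

The product ring has five members: C4, O7, N3, C6 and C9. It is drawn neutral, and the formal charges on N3 and O7 are gone. C4 is now a stereocentre bearing O7, C9, the ester group and the methylthio group. Both new bonds belong to the same step. At the saddle point the reacting atoms form a ring of five atoms, and the ester carbonyl group is s-trans to the reacting C9-C4 double bond. How high is the barrier to this step?

Each number in a solvent rests on single points at the gas-phase geometries, in electronic energy at B3LYP-D3(BJ)/def2-SVP, and is set against the gas phase; the barrier is counted from the complex of the two partners; up to 0.5 kcal/mol counts as about the same. For this step the calculation finds a barrier of 10.9 kcal/mol in the gas phase. For acetonitrile, the conductor-like model raises the barrier by 0.5 kcal/mol; SMD raises it by 0.6 kcal/mol: the first counts as about the same as in the gas phase. For toluene, the conductor-like model raises the barrier by 0.3 kcal/mol; SMD raises it by 0.7 kcal/mol: the first counts as about the same as in the gas phase. Between the two solvents in the conductor-like model the barrier differs by 0.2 kcal/mol, which counts as about the same. Charges are IAO charges. The labelled atoms are C6, N3 and O7 of the nitrile oxide and C4 and C9 of the alkene: C6-C9 and O7-C4 form, C9-C4 drops to a single bond, C6-N3 is drawn triple and then double, and N3-O7 is drawn single on both sides. Signs aside, the labelled atoms bear about as much charge at the transition state as at the reactant end of the path: within 0.10 e. In every 100 of the 8,461 steps computed alike whose labelled atoms bear about as much charge, signs aside, at the transition state, within 0.10 e, acetonitrile in the conductor-like model lowers the barrier in 54, raises it in 13 and leaves it about the same in 33: this step belongs to the 33 with about the same barrier; in SMD acetonitrile raises this step's barrier.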